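How far along its path does the saddle point of this step lie, and where does that stand among steps of its class?

Let us take it slowly, atom by atom. Begin at the reactant end of the path, before any bond has started to change, and take the reaction as drawn: `CC(C)Oc1cc[c:5]([N+:2]#[C-:6])cc1>>CC(C)Oc1cc[c:5]([C:6]#[N:2])cc1`. As drawn, from left to right, this step is a rearrangement of an isocyanide to a nitrile.

There is one molecule on each side of the arrow, so we have a single structure to follow, and the labels tell us where to look. On the left stands `CC(C)Oc1cc[c:5]([N+:2]#[C-:6])cc1`. C5 is a carbon of an aromatic ring. N2 is attached to C5 and carries a formal plus charge. C6 is the terminal atom, joined by a triple bond to N2 and to nothing else, and it carries a formal minus charge. So the group on C5 is the isocyano group, attached through its nitrogen.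

Now go to the right side, `CC(C)Oc1cc[c:5]([C:6]#[N:2])cc1`. The same three labelled atoms are there, joined in a different order. C5 now carries C6, C6 is joined by a triple bond to N2, and N2 is the terminal atom. This is the cyano group, attached through its carbon, and the product carries no formal charges.

Compare the two drawings and the bookkeeping is short. The C5-C6 bond forms. The C5-N2 bond breaks. A carbon-nitrogen triple bond is drawn on both sides, so the drawings give it no change. Seen from C5, the ring carbon trades N2 for C6 as its neighbour outside the ring.

What else sits near the reacting atoms? The ring is a benzene ring of six carbons. The two ring carbons next to C5 each carry a hydrogen and no other group. The one substituent elsewhere on the ring stands para to C5: an oxygen, which in turn carries an isopropyl group. That ether group is drawn identically on both sides of the arrow, and so are all the ring hydrogens.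

With the structures in hand, the question comes down to the two bonds that change, C5-C6 and C5-N2, and to how far each has gone at the saddle point.

At B3LYP-D3(BJ)/def2-SVP in the gas phase: electronic energies, counted from the minimum at the reactant end of the path; a bond's progress is the share made of its change in Wiberg bond order between the path's two ends. 41.4 kcal/mol is the barrier, -20.1 kcal/mol the reaction energy. At the saddle point C5-C6 measures 1.62 Å (bond order 0.72) and C5-N2 measures 1.81 Å (bond order 0.42). On the mean the two forming and breaking bonds have come 63% of their way at the saddle point; the 195 steps of its class computed alike show a median of 61%, eight of ten between 53% and 62%: this step lies at the upper edge of that span, within a point of its end. Beside two other classes computed alike, from the most downhill on, each with its median reaction energy and the median of how far the bonds have come at its saddle points: a diimide reduction of an alkene, 222 steps: -71.4 kcal/mol, 21%; this step's class, 195 steps: -19.3 kcal/mol, 61%; a 1,5-shift of an acyl group between the two oxygens of an enol ester of a 1,3-dicarbonyl compound, 73 steps: +0.3 kcal/mol, 50%. On a next step of this step's class allow for 8 points to either side of the class's median: eight of ten or more of its steps lie within that.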